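`CCC[C:6]1=[C:3](C)[CH2:1][C:9](=[O:8])[CH2:7]1>>CCC[C:6]([C:3](C)=[CH2:1])=[CH2:7].[C-:9]#[O+:8]`

`CCOC(=O)[C:6]1=[C:3](C)[CH2:1][C:9](=[O:8])[CH2:7]1>>CCOC(=O)[C:6]([C:3](C)=[CH2:1])=[CH2:7].[C-:9]#[O+:8]`

The pair shown is made of two reactions of a single class: from left to right as drawn, a cheletropic loss of carbon monoxide from a cyclic ketone to a diene each time.

The propyl member and the ethoxycarbonyl member both start from a five-membered ring ketone with one double bond in the ring, and both end with an open-chain diene plus a molecule of carbon monoxide. Each left-hand side is one molecule; each right-hand side is two. The labels run alike in both. C9 is the carbonyl carbon, bearing O8. C1 and C7 are the methylene carbons on either side of it. C3 and C6 carry the ring double bond, with C3 bonded to C1 and C6 bonded to C7. On the right-hand side two bonds are gone: C1-C9 breaks and C7-C9 breaks. C9 and O8 are now the carbon monoxide, where C9-O8 rises to a triple bond. C1-C3 rises to a double bond, C6-C7 rises to a double bond, and C3-C6 drops to a single bond. The one group that is changed is the propyl group of the propyl member, which is the ethoxycarbonyl group in the ethoxycarbonyl member. On both sides it stands on C6, an atom whose bonds change, and next to C7, which is bonded to C9 on the left-hand side alone.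

Either member's reaction energy is a difference between the separate, relaxed molecules of the two sides: right-hand side less left-hand side; neither the kind of energy nor the level changes: each number is an electronic reaction energy at B3LYP-D3(BJ)/def2-SVP; which member has the lower, that is the more negative, reaction energy is said only for differences above 1.0 kcal/mol; the same structures, those optimised in the gas phase, are used in both media. Taken in the gas phase, the reaction energy is 32.4 kcal/mol in the propyl member's case and 35.9 kcal/mol in the ethoxycarbonyl member's; the two differ by 3.5 kcal/mol, with the propyl member the lower. In a conductor-like polarizable continuum model of toluene, 33.7 kcal/mol is computed as the reaction energy of the propyl member, 37.4 kcal/mol as that of the ethoxycarbonyl member, so that the propyl member lies 3.7 kcal/mol lower. The difference, the ethoxycarbonyl member's reaction energy less the propyl member's, is what a formal exchange would cost or give: the ethoxycarbonyl member's reaction forwards together with the propyl member's backwards. As the medium changes, the propyl member's reaction energy shifts by +1.3 kcal/mol, the ethoxycarbonyl member's by +1.5 kcal/mol; that takes the difference from +3.5 kcal/mol to +3.7 kcal/mol: a change of 0.2 kcal/mol. Within the class (320 counted pairs from 264 reactions), signs aside, the median is 1.3 kcal/mol for a reaction energy's shift and 0.2 kcal/mol for a difference's change, and 0.4 kcal/mol bounds the change in eight pairs out of ten; of 192 pairs with a lower member in the gas phase, that member is still the lower in the conductor-like model of toluene in 178, the other one in none, and the call is too close in 14; this pair was itself counted. If a further pair from the class is to be judged, take the difference in the conductor-like model of toluene to be its value in the gas phase: within 0.4 kcal/mol of that value eight times out of ten; the ranking is kept in 178 of 192 ranked pairs; the 0.2 kcal/mol of a difference compares with 1.3 kcal/mol for a reaction energy on its own: at least double; what is measured is the change of medium, not the error of the continuum model. In this pair the difference changes by 0.2 kcal/mol, within the rule's 0.4 kcal/mol; the ranking is the same both times: the propyl member lies lower in the gas phase and in the conductor-like model of toluene.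

How often such an estimate holds was counted on some computed cases of the class; for further cases it may hold less often.

The gas-phase reaction energies are better taken from ωB97M-V/def2-TZVP, which on the same geometries gives +27.0 kcal/mol for the propyl member and +30.4 kcal/mol for the ethoxycarbonyl member.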